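How high is the barrier when the fluorophenyl ring of this molecule has to swing through the plane of its tetrazole neighbour? Study notes, starting from the drawing: `O(c1cc[c:1]([NH:8][c:3]2[n:4](-[c:7]3[c:9](ccc[cH:11]3)[F:6])[n:2]n[n:5]2)cc1)C`.

The neural network potential OrbMol v2 produced the coordinates and energies.

Read it from the methoxy end. A methoxy group sits para on a benzene ring, and C1 of that ring carries the amine nitrogen N8, which still holds its hydrogen. N8 links on to C3, the only carbon of the tetrazole. N4 and N5 flank C3 in that ring, N2 is the next atom along from N4, and an unlabelled nitrogen completes the ring between N2 and N5. N4 is the substituted ring nitrogen, and from it the bond N4-C7 leads to the other benzene ring. C7 is the attachment carbon there, C9 holds fluorine F6 at one ortho position, and C11 holds H11 at the other.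

The moving part is N4-C7, with the tetrazole on one side and the fluorophenyl ring on the other.

The step is a turn around the bond linking two aromatic rings, through the flat form.

Of the four atoms beside the axis, C3 bears a nitrogen substituent, N2 is bare, C9 bears a fluorine and C11 bears a hydrogen.

The drawing leaves several things open. Which atoms have to pass each other? How far apart do the ring planes start and end, and how nearly do they line up at the top? Does the N4-C7 bond stretch on the way, and does the angle at N4 give? Does the amino arm on C3 stay still while the aryl ring goes by? And do the two ends differ in energy?

Now the shape, point by point. Going through the plane brings C3 past C11 and N2 past C9. The angle between the two ring planes goes from about 55° in the starting form to 8° at the top of the barrier and to about 75° in the final form. At the top of the barrier the torsion C3-N4-C7-C9 comes to 170°.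

Then the contacts. Where C3 passes C11, N8···H11 closes to 2.31 Å at the top of the barrier. At the top of the barrier, where N2 meets C9, N2···F6 is down to 2.59 Å.

Then the frame around the moving bond. N4-C7 is 1.42 Å in the starting form, 1.43 Å at the top of the barrier and 1.42 Å in the final form. The angle C3-N4-C7 is 133° in the starting form, 132° at the top of the barrier and 130° in the final form. N8-C3 turns as well on the way.

The potential aims to copy ωB97M-V in def2-TZVPD.

Now the energies of the path.

The measure is gas-phase electronic energy, from the first minimum, if nothing else is said.

The step costs an 8.3 kcal/mol barrier in electronic energy and a barrier of 9.1 kcal/mol in free energy at 298 K, low modes treated after Grimme.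

The path was followed from a single initial conformer.

The end minus the start is 0.4 kcal/mol in electronic energy, too little to call one the lower. The free energy of the step at 298 K comes to 0.5 kcal/mol.

Only this passage was computed, not the one that brings C3 past C9.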